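`CC[S@H+:4][Si-:5](C1CC1)C1CC1`

The bonds at issue, Si5-H4 and S4-H4, are read from the reaction as drawn, `CC[S@H+:4][Si-:5](C1CC1)C1CC1>>CC[S:4][SiH:5](C1CC1)C1CC1`. The step drawn here, read from left to right, is a shift of a hydrogen from sulfur to silicon in the Lewis adduct of a silylene with a single thiol molecule, the second half of the insertion into the S-H bond, computed in the gas phase.

Both of these bonds run to H4, and the atoms that share it between them, S4 and Si5, are directly bonded in the reactant. That reactant is drawn with two opposite formal charges on neighbouring atoms: a positive charge on S4 and a negative charge on Si5, with a net charge of zero on the molecule. S4 bears three substituents: an ethyl group, attached through its methylene carbon, the hydrogen H4, and Si5. Si5 also bears three: S4 and two cyclopropyl groups, each a three-membered carbon ring joined to silicon through one ring carbon. No hydrogen stands on Si5 in the reactant, and H4 is the sole hydrogen on S4. In this step the S4-H4 bond breaks and the Si5-H4 bond forms. New in the product is the Si5-H4 bond: Si5 now bears four substituents, S4 bears two, and neither atom carries a formal charge.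

In this class one molecule passes through the saddle point; level, geometries and harmonic frequencies: B3LYP-D3(BJ)/def2-SVP; an ideal gas, 298.15 K, 1 atm; barriers count from the reactant at its lowest located minimum. Three terms lead from the electronic barrier to the free energy of activation: zero-point energy, thermal enthalpy, and minus the temperature times the entropy, each as a change. This step's barrier: 12.6 kcal/mol in electronic energy, 10.7 kcal/mol in free energy; the correction is -1.9 kcal/mol. Four in five corrections among 141 counted steps of this class fall between -2.8 kcal/mol and -1.7 kcal/mol; the median is -2.2 kcal/mol; the step told here lies inside that range. With 2.2 kcal/mol taken off, the electronic barrier met the barrier in free energy within 0.6 kcal/mol in at least four of five counted steps; the same serves for a further step of the class. The rule's answer for this step is 10.4 kcal/mol, the calculated barrier 10.7 kcal/mol; they part by 0.3 kcal/mol: inside the margin.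

How often such an estimate holds was counted on some computed cases of the class; for further cases it may hold less often.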